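In `CC[B:1](CC)[CH2:4][C:2](CC#N)=[O:8]>>CC[B:1](CC)[O:8][C:2](CC#N)=[CH2:4]`, B1-O8 has to form and B1-C4 has to break: how high is the barrier of this step?

The step drawn here, read from left to right, is a 1,3-shift of boron from carbon to oxygen in an alpha-boryl ketone.

The reactant `CC[B:1](CC)[CH2:4][C:2](=[O:8])CC#N` is a ketone. Its carbonyl carbon C2 is double-bonded to O8 and carries two carbon substituents: the methylene carbon C4 and a cyanomethyl group, which is a methylene joined to the cyano group. C4 bears two hydrogens and links C2 to boron. B1 holds three carbon substituents, namely two ethyl groups and C4, and has no bond to oxygen in the reactant. O8 is bonded to C2 alone. The four atoms in play form a chain that runs from B1 through C4 and C2 to O8.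

In the product `[CH2:4]=[C:2](CC#N)[O:8][B:1](CC)CC`, B1-O8 is the new bond, and B1 bears the two ethyl groups and O8. C2-O8 drops to a single bond and C4-C2 rises to a double bond, which leaves C4 as a terminal methylene and O8 bonded to both B1 and C2.

In this class one molecule passes through the saddle point; its barriers here are measured from the reactant at its lowest located minimum, at B3LYP-D3(BJ)/def2-SVP, gas phase, on that level's own geometries and harmonic frequencies. The zero-point energy is the vibrational energy left at absolute zero; the saddle point's share less the starting point's is added to the electronic barrier. The electronic barrier of this step, 14.7 kcal/mol, becomes 14.3 kcal/mol with zero-point energy: the correction amounts to -0.4 kcal/mol. The class is counted over 88 steps: their median correction is -1.4 kcal/mol, and four in five of them fall between -2.0 kcal/mol and -0.1 kcal/mol; the step told here lies inside that range. With 1.4 kcal/mol taken off, the electronic barrier met the barrier with zero-point energy within 1.3 kcal/mol in at least four of five counted steps; the same serves for a further step of the class. On this step the rule predicts 13.3 kcal/mol, the calculation finds 14.3 kcal/mol, 1.0 kcal/mol away, inside the margin.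

How often such an estimate holds was counted on some computed cases of the class; for further cases it may hold less often.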